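`[CH:2]#[N+:8][O-:9].CC[C:5](C(F)(F)F)=[O:3]`

Five atoms make up the ring in which the bonds of this case change: C2, N8 and O9 from one partner, C5 and O3 from the other. The step as drawn is `[CH:2]#[N+:8][O-:9].CC[C:5](C(F)(F)F)=[O:3]>>CC[C@:5]1(C(F)(F)F)[O:9][N:8]=[CH:2][O:3]1`. The step drawn here, read from left to right, is a 1,3-dipolar cycloaddition of a nitrile oxide to a carbonyl group.

One partner, `[CH:2]#[N+:8][O-:9]`, is a chain of three heavy atoms: C2 carries the hydrogen and a triple bond to N8, N8 carries a formal positive charge, and O9 carries a formal negative charge. The other partner, `CC[C:5](=[O:3])C(F)(F)F`, is a ketone whose carbonyl carbon C5 bears an ethyl group and a trifluoromethyl group and is double-bonded to O3. Two bonds form, C2-O3 and O9-C5, and each joins an end of the chain to an end of the carbonyl group. O3-C5 drops to a single bond. C2-N8 is drawn triple in the one partner and double in the product, `CC[C@@:5]1(C(F)(F)F)[O:3][CH:2]=[N:8][O:9]1`, whose ring runs from C5 to O9, on to N8, on to C2, on to O3 and back to C5. N8-O9 is drawn single on both sides. The hydrogen stays on C2, and the ethyl and trifluoromethyl groups stay on C5, so the product holds every atom of both partners.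

Two matters lie beyond what the drawings show: how high the path climbs, and where along it the transition state stands. What follows is electronic energy at B3LYP-D3(BJ)/def2-SVP in the gas phase, with each barrier counted from the complex of the two partners, wherever nothing else is named. Bond orders are Wiberg bond orders in the IAO basis and charges are IAO charges.

The atoms to look at along the path are the two pairs that have to meet, C2 with O3 and O9 with C5. For these pairs, the point at 25% of the stretch of the path in which the bonds change has an electronic energy at B3LYP-D3(BJ)/def2-SVP in the gas phase of 14.8 kcal/mol above the complex of the two partners, with 2.14 Å for C2-O3 (bond order 0.16), 2.23 Å for O9-C5 (0.18).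

Where does the transition state lie? 39% of the stretch of the path in which the bonds change lies before the transition state.

How high is the transition state? The calculation finds a barrier of 17.3 kcal/mol above the complex of the two partners, in electronic energy at B3LYP-D3(BJ)/def2-SVP in the gas phase. Beside it stands a barrier of 18.1 kcal/mol above the complex of the two partners, in electronic energy at ωB97M-V/def2-TZVP//B3LYP-D3(BJ)/def2-SVP in the gas phase.

How far have the two forming bonds come at the transition state? Early or late is judged here by the bond orders: on average the two forming bonds have come 30% of their way at the transition state (early under 40%, late over 60%), which makes it early; the place on the way, in per cent of the stretch, is a second measure. Along the path the bonds change in one stage.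

Attention then returns to C2-O3 and O9-C5: the point at 50% of the stretch of the path in which the bonds change has an electronic energy at B3LYP-D3(BJ)/def2-SVP in the gas phase of 15.6 kcal/mol above the complex of the two partners, with 1.84 Å for C2-O3 (bond order 0.47), 2.03 Å for O9-C5 (0.40).

From the point at 50% of that stretch the energy has 43.2 kcal/mol yet to fall to the minimum at the product end of the path. The calculation gives a reaction energy of -27.6 kcal/mol between the minima at the two ends of the path, in electronic energy at B3LYP-D3(BJ)/def2-SVP in the gas phase. This step's reaction energy is better taken from ωB97M-V/def2-TZVP, which on the same geometries gives -35.5 kcal/mol.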